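Start where nothing has happened yet: two separate molecules. One is `CC(=O)[N-:3][N+:2](C)=[CH2:6]`, a chain in which the methylene carbon C6 is doubly bonded to the positively charged N2, and N2 is bonded to the negatively charged N3, which also carries the acetyl group. The other is `CC[C:9]#[CH:8]`, an alkyne with a hydrogen on C8 and an ethyl group on C9. The product is `CC[C:9]1=[CH:8][CH2:6][N:2](C)[N:3]1C(C)=O`, and its ring has five members: N2, N3, C9, C8 and C6.

Comparing the drawings tells what has to happen. C6-C8 forms and N3-C9 forms, which closes the ring. C6-N2 drops to a single bond, and both formal charges are gone in the product. The triple bond of the alkyne ends up as the double bond in the ring.

That leaves a few things the drawings cannot tell. Do the two new bonds close together or one after the other? Where on the way does the top of the hill lie? How high is it?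

Two conventions are needed for following the path. For the energies, the level is B3LYP-D3(BJ)/def2-SVP in the gas phase and the energies are given in electronic energy, unless something else is named; a barrier is counted from the complex of the two partners. For the bonding, by bond order is meant the Wiberg bond order in the IAO basis, by charge the IAO charge.

Now walk along from the reactant end. The thing to watch is the pair of gaps, methylene carbon to the alkyne end bearing hydrogen, and acyl nitrogen to the alkyne carbon bearing ethyl. In the calculation, at 3% of the stretch of the path in which the bonds change the electronic energy at B3LYP-D3(BJ)/def2-SVP in the gas phase is 5.5 kcal/mol above the complex of the two partners, with C6-C8 at 2.67 Å (bond order 0.06), N3-C9 at 2.70 Å (0.05).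

Next, where is the summit? Following the energy along the path, the transition state comes at 32% of the stretch of the path in which the bonds change. The height of the climb comes out as a 10.9 kcal/mol barrier in electronic energy above the complex of the two partners at B3LYP-D3(BJ)/def2-SVP in the gas phase. Recomputing the energy on the same geometries gives a 14.2 kcal/mol barrier in electronic energy above the complex of the two partners at ωB97M-V/def2-TZVP//B3LYP-D3(BJ)/def2-SVP in the gas phase.

Past the summit the same two contacts are again what to look at, now on the product side of the hill. The ring is closing here, and each gap can be checked for its length and its bond order. Here at 51% of the stretch of the path in which the bonds change the electronic energy at B3LYP-D3(BJ)/def2-SVP in the gas phase is 3.4 kcal/mol above the complex of the two partners, with C6-C8 at 1.81 Å (bond order 0.71), N3-C9 at 2.28 Å (0.41).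

One question is still open: is there a sequence in the way the ring closes? One way to put a mark on each bond is the place where its own change is at the midpoint. For the carbon-carbon contact, C6-C8 is half changed at 41% of the stretch of the path in which the bonds change. For the nitrogen-carbon contact, N3-C9 is half changed at 61% of that stretch. As for the sequence, along the path C6-C8 changes before N3-C9.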